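In the reactant `CC(C)(C)O[C@@H:7](C)/[CH:8]=[CH:5]\[CH:1]=[CH2:4]` the carbon C7 carries four different things: a methyl group, a tert-butoxy group bound through oxygen, the hydrogen H7, and the carbon C8. C8 opens a chain of four carbons, C8, C5, C1 and C4, drawn with alternating double and single bonds, and C4 is a terminal methylene end. The double bond between C8 and C5 is drawn cis. In the product `CC(C)(C)O/[C:7](C)=[CH:8]/[CH:5]=[CH:1]\[CH3:4]` the former H7 sits on C4, which has turned into a methyl carbon, and C7 is an alkene carbon that still bears the oxygen and the methyl group.

The list of changes can be read from these two drawings. H7-C7 breaks. H7-C4 forms. C7-C8 rises to a double bond, and so does C5-C1. C8-C5 drops to a single bond, and so does C1-C4. One hydrogen moves from one end of a five-carbon chain to the other, and the two double bonds shift by one position toward C7.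

From the structures alone, the forecaster reasoned that the cis double bond would bring C4 close enough to H7 for a cyclic transfer of the hydrogen. It thought that the oxygen on C7 would donate into the emerging double bond, so that the barrier should lie below that of an unsubstituted pentadiene. The methyl group on C7 was expected to add some further stabilisation. The forecaster argued that a product stabilised in this way should speak against a late transition state. It reasoned as well that hydrogen shifts of this kind should be nearly symmetric, with the hydrogen expected about midway between C7 and C4 at the saddle point. The forecaster concluded that the two bonds to H7 would change together, that the path would run in one stage with no intermediate-like shoulder, and that the transition state would be central.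

Two conventions are needed for the walk along the path: energies are given in electronic energy at B3LYP-D3(BJ)/def2-SVP in the gas phase, unless something else is named, and a barrier is counted from the minimum at the reactant end of the path; bond orders are Wiberg bond orders in the IAO basis and charges are IAO charges. The place to look on the reactant side of the summit is the hydrogen H7 and its distances to the two carbons. 24% into the stretch of the path in which the bonds change, the electronic energy at B3LYP-D3(BJ)/def2-SVP in the gas phase stands at 19.1 kcal/mol above the minimum at the reactant end of the path; H7-C4 is 1.81 Å long (bond order 0.10), H7-C7 is 1.12 Å long (0.81). The summit comes next, and the calculation gives it a 30.1 kcal/mol barrier in electronic energy above the minimum at the reactant end of the path at B3LYP-D3(BJ)/def2-SVP in the gas phase. A single-point energy on the same geometry yields a 35.2 kcal/mol barrier in electronic energy above the minimum at the reactant end of the path at ωB97M-V/def2-TZVP//B3LYP-D3(BJ)/def2-SVP in the gas phase. As for the height, the blind forecast of 30.0 kcal/mol for the barrier in electronic energy above the minimum at the reactant end of the path at B3LYP-D3(BJ)/def2-SVP in the gas phase lies 0.1 kcal/mol under the calculated value and counts as a hit. On the location of the summit, the blind forecast that the transition state would be central holds: judged by how far the bond changes have come, the transition state is central.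

Beyond the summit the same two distances are the thing to watch, now on the product side. 74% into the stretch of the path in which the bonds change, the electronic energy at B3LYP-D3(BJ)/def2-SVP in the gas phase stands at 20.5 kcal/mol above the minimum at the reactant end of the path; H7-C4 is 1.14 Å long (bond order 0.82), H7-C7 is 1.79 Å long (0.12). Concerning the course of the path as a whole, the blind forecast that the path would run in one stage holds: along the path the bonds change in one stage. What remains is the sequence of the two bonds to H7: the forecast that the two bonds would change together along the path is left without a verdict here.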